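`COc1cccc([N+:9](=[CH2:1])[C-:2](C#N)[C:7](C)=[O:3])c1`

A: Start with the ends of the molecule. C1 is a methylene end on N9, and N9 also carries an aryl ring with a methoxy group. C2, the neighbour of N9, holds a cyano group and an acetyl group; the acetyl carbon C7 bears a methyl group and the carbonyl oxygen O3. The step as drawn: `COc1cccc([N+:9](=[CH2:1])[C-:2](C#N)[C:7](C)=[O:3])c1>>COc1cccc([N:9]2[CH2:1][O:3][C:7](C)=[C:2]2C#N)c1`

B: Which bonds have to change?

A: C1-O3 forms. N9-C1 drops to a single bond, C7-O3 drops to a single bond, and C2-C7 rises to a double bond. The formal charges on N9 and C2 are gone from the drawn product.

B: And the cyano group?

A: It stays on C2. The product as drawn holds a five-membered ring.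

A: The step drawn here, read from left to right, is a ring closure of an acyl azomethine ylide to a 4-oxazoline.

B: Two things stay open. How high is the barrier of this step, and how far does that number differ from level to level?

A: The saddle point and the minima on both sides were optimised at B3LYP-D3(BJ)/def2-SVP. Every other level is a single point on those structures. For the energies here, the level is B3LYP-D3(BJ)/def2-SVP in the gas phase, the energies are given in electronic energy and a barrier is counted from the reactant at its lowest located minimum, unless something else is named.

B: So what is the barrier at the level of the structures?

A: The calculation arrives at a barrier that comes to 5.9 kcal/mol above the reactant at its lowest located minimum, in electronic energy at B3LYP-D3(BJ)/def2-SVP in the gas phase.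

B: And between the two ends of the step?

A: There the step has a -8.2 kcal/mol reaction energy between the reactant and the product, each at its lowest located minimum, in electronic energy at B3LYP-D3(BJ)/def2-SVP in the gas phase.

B: What do single points at PBE0-D3(BJ)/def2-TZVP give for the same saddle point?

A: They yield a barrier that comes to 4.3 kcal/mol above the reactant at its lowest located minimum, in electronic energy at PBE0-D3(BJ)/def2-TZVP//B3LYP-D3(BJ)/def2-SVP in the gas phase. Set against B3LYP-D3(BJ)/def2-SVP, PBE0-D3(BJ)/def2-TZVP//B3LYP-D3(BJ)/def2-SVP lowers the barrier, counted from the reactant at its lowest located minimum, by 1.6 kcal/mol; both barriers are in electronic energy in the gas phase.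

B: And for the two ends?

A: This time the step has a -12.0 kcal/mol reaction energy between the reactant and the product, each at its lowest located minimum, in electronic energy at PBE0-D3(BJ)/def2-TZVP//B3LYP-D3(BJ)/def2-SVP in the gas phase.

B: Now ωB97X-D/def2-SVP. What comes out for the saddle point?

A: Its single points yield a barrier that comes to 5.5 kcal/mol above the reactant at its lowest located minimum, in electronic energy at ωB97X-D/def2-SVP//B3LYP-D3(BJ)/def2-SVP in the gas phase. Set against B3LYP-D3(BJ)/def2-SVP, ωB97X-D/def2-SVP//B3LYP-D3(BJ)/def2-SVP moves the barrier, counted from the reactant at its lowest located minimum, by 0.4 kcal/mol: the two values count as about the same; both barriers are in electronic energy in the gas phase.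

B: Last question: what do those single points give for the two ends?

A: The computed figure is a -12.9 kcal/mol reaction energy between the reactant and the product, each at its lowest located minimum, in electronic energy at ωB97X-D/def2-SVP//B3LYP-D3(BJ)/def2-SVP in the gas phase.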